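The groups on and next to the reacting atoms can be read directly from the scheme `[CH2:1]=[S+:5][O-:8].CO/[CH:2]=[CH:6]/C=O>>CO[C@@H:2]1[CH2:1][S:5][O:8][C@H:6]1C=O`. In the sulfur partner, `[CH2:1]=[S+:5][O-:8]`, the methylene end C1 is double-bonded to S5, which carries a formal positive charge, and S5 is singly bonded to O8, which carries a formal negative charge. C1 bears hydrogens and no substituent. In the other partner, `CO/[CH:2]=[CH:6]/C=O`, C2 and C6 are joined by a double bond drawn trans. C2 bears a methoxy group through its oxygen, and C6 bears a formyl group through its carbonyl carbon. Each of these two alkene carbons also carries one hydrogen.

The product, `CO[C@@H:2]1[CH2:1][S:5][O:8][C@H:6]1C=O`, shows which ends have paired. The carbon end of the sulfur partner is bonded to the methoxy-bearing carbon, and the oxygen end is bonded to the formyl-bearing carbon. The chain of C1, S5 and O8 has thus closed onto C2 and C6, and the product holds a five-membered ring with sulfur and oxygen adjacent. Two bonds form, C1-C2 and O8-C6. C1-S5 drops to a single bond, and C2-C6 drops to a single bond. The formal charges on S5 and O8 are absent from the product as drawn. The methoxy group stays on C2, beside the ring methylene C1, and the formyl group stays on C6, beside the ring oxygen O8. Both groups stand outside the ring, and C2 and C6 are drawn as stereocentres.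

At the transition state the reacting atoms form a ring of five atoms, and its shape is exo, with the formyl group's carbonyl s-cis to the reacting C2-C6 double bond. What remains is the height of this saddle point.

Each number in a solvent rests on single points at the gas-phase geometries, in electronic energy at B3LYP-D3(BJ)/def2-SVP, and is set against the gas phase; the barrier is counted from the complex of the two partners; up to 0.5 kcal/mol counts as about the same. For this step the calculation finds a barrier of 20.5 kcal/mol in the gas phase. In acetonitrile the conductor-like model lowers the barrier by 0.8 kcal/mol and SMD lowers it by 2.3 kcal/mol. In toluene the conductor-like model lowers the barrier by 0.4 kcal/mol and SMD lowers it by 1.7 kcal/mol: the first counts as about the same as in the gas phase. Acetonitrile and toluene leave the barrier about where the other does, 0.4 kcal/mol apart, both in the conductor-like model. Charges are IAO charges. The labelled atoms are C1, S5 and O8 of the sulfur partner and C2 and C6 of the alkene unit as drawn; at them C1-C2 and O8-C6 form, and C1-S5 and C2-C6 each drop to a single bond. The labelled atoms bear 0.58 e less charge, whatever its sign, at the transition state than at the reactant end of the path. Of every 100 steps computed alike whose labelled atoms bear over 0.10 e less charge, signs aside, at the transition state, acetonitrile in the conductor-like model lowers the barrier in 31, leaves it about the same in 35 and raises it in 34: this step is one of the 31 with the lower barrier; in SMD acetonitrile lowers this step's barrier. On the same geometries the more reliable ωB97M-V/def2-TZVP gives this step a gas-phase barrier of 29.3 kcal/mol.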